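How far does the barrier of the step below differ from one level of theory to another?

In the step `C[C:8]([CH:9]=[CH2:7])=[CH2:4].c1cncc(C[CH:6]=[O:5])c1>>C[C:8]1=[CH:9][CH2:7][O:5][C@H:6](Cc2cccnc2)[CH2:4]1`, a methyl group sits on C8, which is bonded to the methylene end C4 and to C9, and C9 carries the other methylene end, C7. On the other partner, the carbonyl carbon C6 bears a hydrogen and a methylene group that leads to the pyridine ring, and O5 is the carbonyl oxygen. The step drawn here, read from left to right, is a hetero-Diels-Alder reaction of a diene with a heterodienophile. Two bonds form, C4-C6 and C7-O5. C6-O5 drops to a single bond, as do C4-C8 and C9-C7, while C8-C9 rises to a double bond. The product holds a six-membered ring with O5 in it and the methyl group still on C8. At the saddle point, the reacting atoms form a ring of six atoms, and the transition state is endo.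

The saddle point and the minima on both sides were optimised at B3LYP-D3(BJ)/def2-SVP. The levels M06-2X/6-311+G(d,p) and M06-2X/def2-TZVP are single points on those geometries. What does going to each of these two levels do to the barrier, and how high is the barrier at each level? Unless something else is named, an energy here is an electronic energy at B3LYP-D3(BJ)/def2-SVP in the gas phase and a barrier is counted from the separated molecules.

Taking the basis sets in turn, in electronic energy in the gas phase, the change from B3LYP-D3(BJ)/def2-SVP to M06-2X/6-311+G(d,p)//B3LYP-D3(BJ)/def2-SVP raises the barrier, counted from the separated molecules, by 5.0 kcal/mol. For the remaining single point, in electronic energy in the gas phase, the change from B3LYP-D3(BJ)/def2-SVP to M06-2X/def2-TZVP//B3LYP-D3(BJ)/def2-SVP raises the barrier, counted from the separated molecules, by 6.2 kcal/mol.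

Now the barriers themselves, in the same order. The optimised saddle point has a barrier that comes to 18.1 kcal/mol above the separated molecules, in electronic energy at B3LYP-D3(BJ)/def2-SVP in the gas phase. The next calculation yields a barrier that comes to 23.1 kcal/mol above the separated molecules, in electronic energy at M06-2X/6-311+G(d,p)//B3LYP-D3(BJ)/def2-SVP in the gas phase. The last single point yields a barrier that comes to 24.3 kcal/mol above the separated molecules, in electronic energy at M06-2X/def2-TZVP//B3LYP-D3(BJ)/def2-SVP in the gas phase.

What separates the two ends of the path? The optimised minima give a reaction energy of -30.0 kcal/mol between the separate, relaxed molecules of the two sides, in electronic energy at B3LYP-D3(BJ)/def2-SVP in the gas phase. The next single point brings a reaction energy of -30.4 kcal/mol between the separate, relaxed molecules of the two sides, in electronic energy at M06-2X/6-311+G(d,p)//B3LYP-D3(BJ)/def2-SVP in the gas phase. The final entry is a reaction energy of -29.6 kcal/mol between the separate, relaxed molecules of the two sides, in electronic energy at M06-2X/def2-TZVP//B3LYP-D3(BJ)/def2-SVP in the gas phase.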